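`CC(=O)[C@@H:9]([O:6][C:4](C)=[O:1])[CH2:3]c1ccccc1>>C[C:4]([OH:1])=[O:6].CC(=O)/[CH:9]=[CH:3]/c1ccccc1`

`CC(=O)[C@@H:9]([O:6][C:4](C)=[O:1])[CH2:3]C(F)(F)F>>C[C:4]([OH:1])=[O:6].CC(=O)/[CH:9]=[CH:3]/C(F)(F)F`

The two reactions drawn here belong to one class: read from left to right, each is an ester pyrolysis (syn elimination of an acid from a carboxylic or carbonic ester).

What stays the same in both: an acetate ester whose alkyl carbon, C9, is a stereocentre carrying one hydrogen, an acetyl group and the ester oxygen O6. The ester unit runs from O6 to the carbonyl carbon C4, which holds a methyl group and the carbonyl oxygen O1. C9 is also bonded to C3, a methylene carbon, and H3 is one of the two hydrogens on C3.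

The bond changes are identical across the pair, noted once here. The H3-O1 bond forms, the H3-C3 bond breaks and the C9-O6 bond breaks. C3-C9 rises to a double bond, O6-C4 rises to a double bond, and C4-O1 drops to a single bond. O1, C4, O6, C9, C3 and H3 are the reacting atoms, and they form a ring of six atoms.

The one changed group sits on C3: a phenyl ring in the phenyl member, a trifluoromethyl group in the trifluoromethyl member. It is bonded directly to a reacting atom, the carbon that loses H3.

Both reactions give acetic acid, with the former H3 on O1. The second product is a trans enone, with the acetyl group on C9; C3 carries phenyl in the phenyl member and trifluoromethyl in the trifluoromethyl member.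

One set of geometries, from B3LYP-D3(BJ)/def2-SVP, serves both levels; for either member a barrier is the height above the reactant at its lowest located minimum; the barriers are given in electronic energy, in the gas phase; a gap is called only where it is larger than 1.0 kcal/mol.

The phenyl member comes to a barrier of 44.0 kcal/mol at B3LYP/def2-SVP, the trifluoromethyl member to one of 46.2 kcal/mol; between the two lies a gap of 2.2 kcal/mol, the phenyl member being the lower.

At B3LYP-D3(BJ)/def2-SVP the calculation gives 45.2 kcal/mol for the phenyl member and 46.6 kcal/mol for the trifluoromethyl member: the phenyl member has the lower barrier, by 1.4 kcal/mol.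

Set against B3LYP/def2-SVP, B3LYP-D3(BJ)/def2-SVP moves the phenyl member's barrier by +1.2 kcal/mol and the trifluoromethyl member's by +0.4 kcal/mol: the gap (the trifluoromethyl member's barrier less the phenyl member's) goes from +2.2 kcal/mol to +1.4 kcal/mol and so moves by 0.8 kcal/mol.

With 195 pairs of 216 reactions of this class counted, the sizes of the moves have these medians: 0.4 kcal/mol for a barrier, 0.3 kcal/mol for a gap; for eight of ten gaps the move is 0.8 kcal/mol or less; counted over the 141 pairs whose gap is called at B3LYP/def2-SVP: the same order at B3LYP-D3(BJ)/def2-SVP in 129, the other order in none, too close to call in 12; this pair is one of those counted.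

Should a further pair of this class come up, the gap at B3LYP-D3(BJ)/def2-SVP is usually found within 0.8 kcal/mol of the gap at B3LYP/def2-SVP; the barriers themselves move somewhat further: 0.4 kcal/mol in the median against 0.3 kcal/mol, less than twice as far; none of these numbers says how accurate either level is.

For this pair the gap's move is 0.8 kcal/mol: within the 0.8 kcal/mol that covers eight cases of ten; the phenyl member has the lower barrier at B3LYP/def2-SVP and at B3LYP-D3(BJ)/def2-SVP alike: the order holds.

How often such an estimate holds was counted on some computed cases of the class; for further cases it may hold less often.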